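`C[C:6](=O)[O:9]/[CH:5]=[N:1]/c1cccc([N+](=O)[O-])c1>>C[C:6](=O)[N:1](c1cccc([N+](=O)[O-])c1)[CH:5]=[O:9]`

`CC(C)/[N:1]=[CH:5]/[O:9][C:6](C)=O>>CC(C)[N:1]([C:6](C)=O)[CH:5]=[O:9]`

Each of the two reactions drawn here, read from left to right, is a Mumm rearrangement.

The single change between the two structures is the group on N1: an aromatic ring, joined through one ring carbon, in the 3-nitrophenyl member, and a branched three-carbon group, joined through its central carbon, in the isopropyl member. In the 3-nitrophenyl member, the nitro group stands on the ring carbon meta to the carbon that carries N1; it is bonded to none of the reacting atoms. The rest of the drawing is common to both reactants. In each of them, N1 is an imine nitrogen, double-bonded to C5. C5 bears one hydrogen and a single bond to O9, and O9 carries an acetyl group through its carbonyl carbon, C6.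

In both reactions, N1-C6 forms and O9-C6 breaks. C5-O9 rises to a double bond, and C5-N1 drops to a single bond. The varied group therefore stands directly on a reacting atom, N1, which gains a bond to C6, while the bond from N1 to the group itself stays in place. In each product, N1 has three single bonds: to its group, to C6 and to C5. C5, with its hydrogen and O9 as carbonyl oxygen, is now a formyl group, and C6 belongs to an acetyl group. Each product is an imide, a nitrogen bearing acetyl and formyl groups, with the 3-nitrophenyl or the isopropyl group as its third substituent.

For either member a barrier is the height above the reactant at its lowest located minimum; every barrier below is an electronic energy in the gas phase; two barriers that lie 1.0 kcal/mol or less apart count as too close to call; no structure is optimised anew for either level: the geometries are those of B3LYP-D3(BJ)/def2-SVP.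

The barriers at B3LYP-D3(BJ)/def2-SVP are 22.2 kcal/mol for the 3-nitrophenyl member and 23.5 kcal/mol for the isopropyl member: the two lie 1.3 kcal/mol apart, and the 3-nitrophenyl member has the lower barrier.

At B3LYP-D3(BJ)/def2-TZVP one finds a barrier of 21.9 kcal/mol for the 3-nitrophenyl member and of 23.2 kcal/mol for the isopropyl member: the 3-nitrophenyl member has the lower barrier, by 1.3 kcal/mol.

Between B3LYP-D3(BJ)/def2-SVP and B3LYP-D3(BJ)/def2-TZVP the two barriers move by -0.3 kcal/mol (the 3-nitrophenyl member) and -0.3 kcal/mol (the isopropyl member); the gap, the isopropyl member's barrier less the 3-nitrophenyl member's, stays at +1.3 kcal/mol: unchanged to the tenth.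

Across 136 counted pairs of 109 reactions in this class, a single barrier moves by a median of 0.5 kcal/mol, the gap of a pair by a median of 0.2 kcal/mol, signs left aside; eight of ten gaps stay within 0.4 kcal/mol; 70 of the pairs have a gap that is called at B3LYP-D3(BJ)/def2-SVP: at B3LYP-D3(BJ)/def2-TZVP the order is kept in 67 of these, turned round in none and too close to call in 3; this pair is one of those counted.

Where a further pair of the class comes in, what the gap is at B3LYP-D3(BJ)/def2-SVP serves as the estimate at B3LYP-D3(BJ)/def2-TZVP, and eight of ten stay within 0.4 kcal/mol of that; a barrier by itself moves by 0.5 kcal/mol in the median, at least twice as far as a gap (0.2 kcal/mol); these numbers are on the change of level alone, not on how true either level is.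

For this pair the gap's move is 0.0 kcal/mol: within the 0.4 kcal/mol that covers eight cases of ten; the 3-nitrophenyl member has the lower barrier at B3LYP-D3(BJ)/def2-SVP and at B3LYP-D3(BJ)/def2-TZVP alike: the order holds.

How often such an estimate holds was counted on some computed cases of the class; for further cases it may hold less often.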